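Look at what sits on the reacting atoms in this reaction: `COc1ccc([C:3]#[N+:2][CH2-:9])cc1.N#CC[CH:7]=[CH2:6]>>COc1ccc([C:3]2=[N:2][CH2:9][CH2:6][C@@H:7]2CC#N)cc1`. As drawn, from left to right, this step is a 1,3-dipolar cycloaddition of a nitrile ylide to an alkene.

The ylide, `[CH2-:9][N+:2]#[C:3]c1ccc(OC)cc1`, carries a benzene ring on C3, and that ring has a methoxy group para to the point of attachment. C3 is drawn with a triple bond to N2. N2 holds the formal positive charge and is joined to C9, a methylene end with the formal negative charge. Apart from N2, C9 bears two hydrogens.

The alkene, `[CH2:6]=[CH:7]CC#N`, has its double bond between C6 and C7. C6 is the terminal carbon and bears two hydrogens. C7 bears one hydrogen and a cyanomethyl group, which is a methylene carbon carrying the cyano group. That cyano group is drawn unchanged on both sides of the reaction.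

As drawn, the carbon of the ylide that bears the benzene ring meets the alkene carbon that bears the cyanomethyl group, and the methylene end of the ylide meets the terminal alkene carbon. Two bonds form, C3-C7 and C9-C6. C7-C6 drops to a single bond.

The product, `COc1ccc([C:3]2=[N:2][CH2:9][CH2:6][C@@H:7]2CC#N)cc1`, holds a new five-membered ring made of C3, N2, C9, C6 and C7, with a carbon-nitrogen double bond where the ylide had its triple bond. It is neutral, with no formal charges left. C3 still bears the benzene ring, and C7 is now a stereocentre.

Geometries from B3LYP-D3(BJ)/def2-SVP; on them electronic energies in the gas phase, barriers from the complex of the two partners. Counted from the separated molecules this step's barrier at B3LYP-D3(BJ)/def2-SVP is 0.2 kcal/mol: the two first bind to a complex 7.2 kcal/mol below them, and it is from that complex that the climb to the saddle point starts; so the barriers here count from it. One caution: in a basis of this size each partner borrows the other's basis functions once the two are close, which lowers the complex and the transition state by a few kcal/mol against the separated molecules (basis-set superposition). At B3LYP-D3(BJ)/def2-SVP this step's barrier is 7.4 kcal/mol, at B3LYP-D3(BJ)/def2-TZVP 7.8 kcal/mol: a move by +0.4 kcal/mol. The class's own record, 193 steps computed alike: a median move of +0.3 kcal/mol, eight of ten from -0.3 kcal/mol to +0.7 kcal/mol: this step lies inside that span. Between B3LYP-D3(BJ)/def2-SVP and B3LYP-D3(BJ)/def2-TZVP the class's median move is small, +0.3 kcal/mol: on a next step of this class computed alike it is the allowance that counts: 0.6 kcal/mol around the barrier at B3LYP-D3(BJ)/def2-SVP with the median added, as in eight of ten or more of these steps. This step's own sum, 7.7 kcal/mol, misses its barrier at B3LYP-D3(BJ)/def2-TZVP by 0.1 kcal/mol: within the allowance; with nothing added the two barriers lie 0.4 kcal/mol apart; this step is one of the 193 steps counted.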